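`C1C[N+:3]([O-:5])=[CH:8]C1.N#CC[C:6]#[CH:4]>>N#CC[C:6]1=[CH:4][C@H:8]2CCC[N:3]2[O:5]1`

`C1C[N+:3]([O-:5])=[CH:8]C1.c1coc([C:6]#[CH:4])n1>>c1coc([C:6]2=[CH:4][C@H:8]3CCC[N:3]3[O:5]2)n1`

The two reactions drawn here belong to one class: read from left to right, each is a 1,3-dipolar cycloaddition of a nitrone to an alkyne.

The single change between the two structures is the group on C6 of the alkyne: a cyanomethyl group in the cyanomethyl member, an oxazol-2-yl group in the oxazol-2-yl member. C6 is itself a reacting atom, one that receives a new bond. The cyanomethyl group joins C6 through a methylene carbon that bears the cyano group; the oxazol-2-yl group joins C6 through the ring carbon lying between the oxygen and the nitrogen of a five-membered oxazole ring. Everything else is shared. The nitrone is a five-membered ring of N3, C8 and three methylene carbons, with a C8-N3 double bond, a formal positive charge on N3 and a formal negative charge on O5, which is bonded to N3. In the alkyne, C6 is triple-bonded to C4, a terminal carbon bearing one hydrogen. In both reactions two bonds form, C8-C4 and O5-C6, and none breaks. C8-N3 drops to a single bond, and C4-C6 drops to a double bond. Each product is a bicycle: a new five-membered ring of N3, O5, C6, C4 and C8 shares the C8-N3 bond with the original ring, and C8 is a stereocentre with the configuration drawn. The changed group stays on C6, beside O5.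

For either member a barrier is the height above the separated molecules; no structure is optimised anew for either level: the geometries are those of B3LYP-D3(BJ)/def2-SVP; two barriers that lie 1.0 kcal/mol or less apart count as too close to call; all barriers here are electronic energies in the gas phase.

At B3LYP/def2-SVP the calculation gives 11.1 kcal/mol for the cyanomethyl member and 12.4 kcal/mol for the oxazol-2-yl member, a gap of 1.3 kcal/mol with the cyanomethyl member as the lower.

At B3LYP-D3(BJ)/def2-SVP, the cyanomethyl member has a barrier of 4.3 kcal/mol and the oxazol-2-yl member one of 6.2 kcal/mol: the two lie 1.9 kcal/mol apart, and the cyanomethyl member has the lower barrier.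

Going from B3LYP/def2-SVP to B3LYP-D3(BJ)/def2-SVP, the barrier of the cyanomethyl member moves by -6.8 kcal/mol, that of the oxazol-2-yl member by -6.2 kcal/mol; the gap between the two, counted as the oxazol-2-yl member's barrier less the cyanomethyl member's, changes from +1.3 kcal/mol to +1.9 kcal/mol, by 0.6 kcal/mol.

With 266 pairs of 274 reactions of this class counted, the sizes of the moves have these medians: 7.4 kcal/mol for a barrier, 0.6 kcal/mol for a gap; for eight of ten gaps the move is 1.1 kcal/mol or less; the order that is called at B3LYP/def2-SVP, in 181 pairs, stands at B3LYP-D3(BJ)/def2-SVP in 157, is turned round in 2 and is too close to call in 22; this pair is among those counted.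

When a further pair of the class is taken up, the gap at B3LYP-D3(BJ)/def2-SVP is usually found within 1.1 kcal/mol of the gap at B3LYP/def2-SVP; the barriers themselves move at least twice as far: 7.4 kcal/mol in the median against 0.6 kcal/mol; how true either level is lies outside these numbers.

This pair's own move of the gap, 0.6 kcal/mol, lies within the 1.1 kcal/mol of eight in ten; the order of the two holds, with the cyanomethyl member the lower at B3LYP/def2-SVP as at B3LYP-D3(BJ)/def2-SVP.

How often such an estimate holds was counted on some computed cases of the class; for further cases it may hold less often.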